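Notes to self on the ethanol plus vinyloxyamine step. The whole thing as drawn is `[CH3:1][CH2:3][OH:4].[NH2:9][O:11][CH:10]=[CH2:7]>>[CH2:1]=[CH2:3].[CH3:7]/[CH:10]=[O+:11]\[NH-:9].[OH2:4]`. Reading the structures: in `[CH3:1][CH2:3][OH:4]` the methyl carbon C1 carries H1 and sits next to C3, and C3 carries the hydroxyl oxygen O4. In `[NH2:9][O:11][CH:10]=[CH2:7]` the amino nitrogen N9 carries H9 and is bonded to O11, O11 is bonded to the vinyl carbon C10, and C10 is double-bonded to the terminal methylene C7. Nothing else hangs on the reacting atoms apart from hydrogens.

Bookkeeping of the bonds. C1-H1 breaks and H1-C7 forms, which moves a hydrogen from the methyl group to the vinyl terminus. N9-H9 breaks and O4-H9 forms, which moves the other hydrogen from nitrogen to the hydroxyl oxygen. C3-O4 breaks, releasing `O`. C3-C1 rises to a double bond, giving `C=C`. C10-C7 drops to a single bond and C10-O11 rises to a double bond, leaving `[CH3:7]/[CH:10]=[O+:11]\[NH-:9]` with a formal plus on O11 and a formal minus on N9. The reacting atoms close a ring of nine atoms at the transition state.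

What one would expect from the structures alone, following a blind forecast. The forecaster reasoned that the charge-separated product is uncomfortable, so the step should be strongly uphill and the transition state should be late. The forecaster judged that the cost lies in breaking a strong bond from carbon to hydrogen and a bond from carbon to oxygen with weak compensation, so the barrier was expected to be very costly. The forecaster thought that the bond from nitrogen to hydrogen was the most mobile link, and it reasoned that handing H9 to O4 would make a better leaving group. N9-H9 was therefore expected to go before C3-O4. The path was expected to run in two stages, a proton-transfer stage and then a heavy-atom cleavage stage.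

Conventions, so I do not mix things up when rereading: unless something else is named, an energy here is an electronic energy at B3LYP-D3(BJ)/def2-SVP in the gas phase, and a barrier is counted from the complex of the two partners; by bond order is meant the Wiberg bond order in the IAO basis, by charge the IAO charge.

Now along the path. In the middle of the stretch the thing to look at is where each of the two moving hydrogens stands between its old and new partner, and how long the bond to the leaving oxygen is: at 50% of the stretch of the path in which the bonds change the electronic energy at B3LYP-D3(BJ)/def2-SVP in the gas phase is 76.7 kcal/mol above the complex of the two partners, with O4-H9 at 1.46 Å (bond order 0.23), H1-C7 at 1.35 Å (0.48), N9-H9 at 1.09 Å (0.69), C3-O4 at 1.96 Å (0.53), C1-H1 at 1.52 Å (0.40).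

Where is the top? The transition state lies at 57% of the stretch of the path in which the bonds change. On the position: the blind forecast that the transition state would be late does not hold: judged by how far the bond changes have come, the transition state is central.

How high is it? The calculation gives a barrier of 79.5 kcal/mol in electronic energy above the complex of the two partners at B3LYP-D3(BJ)/def2-SVP in the gas phase. With the second functional on the same geometry it gives a barrier of 87.7 kcal/mol in electronic energy above the complex of the two partners at ωB97M-V/def2-TZVP//B3LYP-D3(BJ)/def2-SVP in the gas phase. On the height: the blind forecast of 58.0 kcal/mol for the barrier in electronic energy above the complex of the two partners at B3LYP-D3(BJ)/def2-SVP in the gas phase came out 21.5 kcal/mol too low.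

Next, the two bonds to H9. For this pair the calculation says that along the path O4-H9 and N9-H9 change together. On the sequence of proton transfer and cleavage: the blind forecast that N9-H9 would change before C3-O4 along the path has the numbers leaning against it: in the middle of the stretch they put C3-O4 ahead, though not by enough on every measure for a firm call. On the shape of the path: the forecast that the path would run in two stages does not hold: the path runs in one stage.

Finally the product end, where the things to check are the distance of the water oxygen from C3, the distance of H1 from C1, and the remaining contact of H9 with N9: at 99% of the stretch of the path in which the bonds change the electronic energy at B3LYP-D3(BJ)/def2-SVP in the gas phase is 56.7 kcal/mol above the complex of the two partners, with O4-H9 at 0.99 Å (bond order 0.70), H1-C7 at 1.11 Å (0.87), N9-H9 at 1.60 Å (0.20), C3-O4 at 2.33 Å (0.07), C1-H1 at 2.02 Å (0.04).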